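Look at what sits on the reacting atoms in `O=[C:1]=[C:5](OC(F)(F)F)OC(F)(F)F.FC(F)(F)[C:9]#[CH:7]>>O=[C:1]1[C:5](OC(F)(F)F)(OC(F)(F)F)[C:9](C(F)(F)F)=[CH:7]1`. On the left, C1 carries the oxygen and is doubly bonded to C5, and C5 carries two trifluoromethoxy groups. In the alkyne, C9 carries a trifluoromethyl group and C7 carries a hydrogen. The step drawn here, read from left to right, is a [2+2] cycloaddition of a ketene with an alkyne to a cyclobutenone. Compare the two sides: C5-C9 forms, C1-C7 forms, C5-C1 drops to a single bond, and C7-C9 drops to a double bond. The product holds a ring of four carbon atoms.

So how high is the climb to the saddle point? And when somebody says "the barrier", which number do they mean? One saddle point carries several numbers, so you have to ask what kind of energy is quoted and where the counting starts.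

Let us fix the setting, unless another is named: electronic energy, ωB97M-V/def2-TZVP//B3LYP-D3(BJ)/def2-SVP, the gas phase, with a barrier measured from the separated molecules. The saddle point then has a barrier of 21.9 kcal/mol in electronic energy above the separated molecules at ωB97M-V/def2-TZVP//B3LYP-D3(BJ)/def2-SVP in the gas phase.

What happens when you add the zero-point energy? You arrive at a barrier of 21.7 kcal/mol in electronic energy with zero-point energy above the separated molecules at ωB97M-V/def2-TZVP//B3LYP-D3(BJ)/def2-SVP in the gas phase. Going from electronic energy to electronic energy with zero-point energy at B3LYP-D3(BJ)/def2-SVP in the gas phase moves the barrier, counted from the separated molecules, by 0.2 kcal/mol: the two values count as about the same.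

And the enthalpy? The calculation has a barrier of 21.6 kcal/mol in enthalpy above the separated molecules at ωB97M-V/def2-TZVP//B3LYP-D3(BJ)/def2-SVP in the gas phase. Going from electronic energy to enthalpy at B3LYP-D3(BJ)/def2-SVP in the gas phase moves the barrier, counted from the separated molecules, by 0.3 kcal/mol: the two values count as about the same.

Now for the next kind of energy. The free energy of activation is the difference in Gibbs free energy between the saddle point and the starting molecules, each taken in its standard state at a given temperature. Which value do you quote? The plain treatment of the vibrations yields a barrier of 32.5 kcal/mol in free energy (harmonic, 1 atm) above the separated molecules at ωB97M-V/def2-TZVP//B3LYP-D3(BJ)/def2-SVP in the gas phase. Going from electronic energy to free energy (harmonic, 1 atm) at B3LYP-D3(BJ)/def2-SVP in the gas phase raises the barrier, counted from the separated molecules, by 10.6 kcal/mol.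

What about the soft vibrations? Treat them separately and you reach a barrier of 34.3 kcal/mol in free energy (low modes after Grimme, 1 atm) above the separated molecules at ωB97M-V/def2-TZVP//B3LYP-D3(BJ)/def2-SVP in the gas phase.

Now switch the standard state. The plain treatment then yields a barrier of 30.6 kcal/mol in free energy (harmonic, 1 M) above the separated molecules at ωB97M-V/def2-TZVP//B3LYP-D3(BJ)/def2-SVP in the gas phase. With the soft vibrations treated separately, you reach a barrier of 32.4 kcal/mol in free energy (low modes after Grimme, 1 M) above the separated molecules at ωB97M-V/def2-TZVP//B3LYP-D3(BJ)/def2-SVP in the gas phase.

Where does the step lead? The path shows a reaction energy that comes to -54.2 kcal/mol in electronic energy between the minima at the two ends of the path at B3LYP-D3(BJ)/def2-SVP in the gas phase. The step shows a reaction energy that comes to -53.7 kcal/mol in electronic energy between the minima at the two ends of the path at ωB97M-V/def2-TZVP//B3LYP-D3(BJ)/def2-SVP in the gas phase.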